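I start with what is drawn. The diene is `[CH2:9]=[CH:7][CH:8]=[CH2:2]`. Its ends, C9 and C2, are plain methylene carbons. The inner carbons C7 and C8 carry one hydrogen each and no other group. The partner is `C[N:3]=[O:5]`. N3 bears a methyl group and is doubly bonded to O5. O5 bears nothing else.

Now the bonds. C9-N3 forms. C2-O5 forms. C7-C8 rises to a double bond. C9-C7 drops to a single bond, and C8-C2 drops to a single bond. N3-O5 drops to a single bond as well. The whole change is `[CH2:9]=[CH:7][CH:8]=[CH2:2].C[N:3]=[O:5]>>C[N:3]1[CH2:9][CH:7]=[CH:8][CH2:2][O:5]1`. The product `CN1CC=CCO1` is a ring of six atoms.

Where is the fork? The bonds are the same in both paths, and the product is the same. The paths go by the names endo and exo. In each, the reacting atoms form a ring of six atoms at the transition state.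

What would one say from the structures alone? The forecaster reasoned that only the placement of the methyl group on the nitrogen separates the two shapes. It reasoned that a saturated methyl group has no pi system to offer the diene, so the endo shape would gain nothing electronically. The forecaster thought that the endo shape would press the methyl hydrogens toward the diene. It thought that the lone pair on nitrogen would be the gentler neighbour for the diene. The forecaster expected that the exo path would have the lower barrier. It judged that the gap should stay small, since the methyl group was thought to be small and the forming bonds should still be long.

I need a convention now: energies are given in electronic energy at ωB97M-V/def2-TZVP//B3LYP-D3(BJ)/def2-SVP in the gas phase, unless something else is named, and a barrier is counted from the separated molecules. On which path comes out below, the blind forecast that the exo path would have the lower barrier does not hold: the barrier in electronic energy above the separated molecules at ωB97M-V/def2-TZVP//B3LYP-D3(BJ)/def2-SVP in the gas phase on the exo path, 21.9 kcal/mol, is higher than that on the endo path, 13.8 kcal/mol. For the size of the separation, the blind forecast of 1.5 kcal/mol for the gap by which the exo path would lie below the other, both barriers taken in electronic energy above the separated molecules at ωB97M-V/def2-TZVP//B3LYP-D3(BJ)/def2-SVP in the gas phase, came out 9.6 kcal/mol too large.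

I commit to the numbers. In the calculation, the barrier in electronic energy above the separated molecules at ωB97M-V/def2-TZVP//B3LYP-D3(BJ)/def2-SVP in the gas phase of the exo path lies 8.1 kcal/mol above that of the endo path. By these barriers, the endo path is favoured over the exo path, of the paths computed. The end of the reaction comes next: the reaction energy in electronic energy between the separate, relaxed molecules of the two sides at ωB97M-V/def2-TZVP//B3LYP-D3(BJ)/def2-SVP in the gas phase on the endo path, -35.2 kcal/mol, and that on the exo path, -35.2 kcal/mol, are about the same.

Now I look at the transition states themselves. One note before I do: the charges are IAO charges and the bond orders are of Wiberg's kind, in the IAO basis, at B3LYP-D3(BJ)/def2-SVP. The endo saddle point shows C9-N3 at 1.94 Å and C2-O5 at 2.60 Å at the endo transition state. There, C9-N3 is further along than C2-O5 at the endo transition state. The exo saddle point shows C9-N3 at 1.93 Å and C2-O5 at 2.29 Å at the exo transition state. Again, C9-N3 is further along than C2-O5 at the exo transition state. On position along the path, the transition state is early in both paths.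

What do they share? In the optimised structures, the two paths are about the same in the C9-N3 distance and the charge on O5, all at the transition state. I move on to what differs. At the oxygen end, C2-O5 at the exo transition state, 2.29 Å, is shorter than that bond at the endo transition state, 2.60 Å. On the carbon of that bond, the charge on C2 at the endo transition state, -0.27 e, is more negative than that at the exo transition state, -0.24 e. At the nitrogen, the charge on N3 at the endo transition state, 0.10 e, is more positive than that at the exo transition state, 0.06 e.

Does the charge on N3 go along with the barrier here?

In this pair the lower barrier in electronic energy above the separated molecules at ωB97M-V/def2-TZVP//B3LYP-D3(BJ)/def2-SVP in the gas phase goes with the more positive charge on N3 at the transition state.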